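What has to happen in `C[C:1](C)=[C:8]=O.Cl[C:5]#[CH:4]>>C[C:1]1(C)[C:8](=O)[C:5](Cl)=[CH:4]1`, and how high is the barrier on the way there?

Start with the bonds. Two have to be made: C1-C4 and C8-C5. Nothing has to break outright, but two bonds already present have to give up order: C1-C8 drops to a single bond and C5-C4 drops to a double bond.

Now take the partners one at a time, slowly. In `C[C:1](C)=[C:8]=O`, C1 carries the two methyl groups and is doubly bonded to C8. C8 is doubly bonded to oxygen as well, so it has two double bonds and no substituent of its own. The carbon-oxygen bond is drawn double on both sides of the arrow, and you can leave it alone.

In `[CH:4]#[C:5]Cl`, the two carbons of the triple bond are easy to tell apart: C5 carries the chlorine and C4 carries the hydrogen.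

Next, join the atoms as the labels demand. C1, the carbon with the methyl groups, bonds to C4, the carbon with the hydrogen. C8, the carbonyl carbon, bonds to C5, the carbon with the chlorine. Walk round `C[C:1]1(C)[CH:4]=[C:5](Cl)[C:8]1=O` and you pass C1, C8, C5 and C4 and arrive back at C1, so a four-membered ring closes.

Look at what each ring atom has become. C1 now has four single bonds: two to its methyl groups, one to C8 and one to C4. C8 is a ketone carbon lying between C1 and C5. C5 and C4 share the one double bond of the ring, and each still holds the substituent it came with. No atom has moved from one carbon to another.

That settles the structures. The open question is how high the saddle point between the partners and the ring stands.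

No structure was relaxed in a solvent: each number there rests on single points at the gas-phase geometries and is set against the gas phase; energies are electronic, at B3LYP-D3(BJ)/def2-SVP, the barrier counted from the complex of the two partners; 0.5 kcal/mol or less counts as about the same.

The calculation arrives at a barrier of 28.7 kcal/mol in the gas phase.

The conductor-like model lowers the barrier by 2.6 kcal/mol in acetonitrile and lowers it by 1.3 kcal/mol in toluene.

SMD lowers the barrier by 3.4 kcal/mol in acetonitrile and lowers it by 2.3 kcal/mol in toluene.

Between the conductor-like model and SMD the barrier differs most for toluene: by 1.0 kcal/mol, SMD's being the lower.

Charges are IAO charges.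

The labelled atoms are C1 and C8 of the ketene and C4 and C5 of the alkyne, as drawn: C1-C4 and C8-C5 form, C1-C8 drops to a single bond, and C5-C4 drops to a double bond.

At the transition state the labelled atoms bear 0.33 e less charge, signs aside, than at the reactant end of the path.

Take 100 steps computed alike whose labelled atoms bear over 0.10 e less charge, signs aside, at the transition state: acetonitrile in the conductor-like model lowers the barrier in 31 of them, leaves it about the same in 35 and raises it in 34; this step is among the 31 with the lower barrier; in SMD acetonitrile lowers this step's barrier.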